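`[C-:9]#[O+:2].C[CH:3](C)[C:7](=O)OO`

Let us start with the ring: three carbons, C3, C7 and C9, and every bond that is made or lost lies along one of its edges. On the left of the board we have carbon monoxide, `[C-:9]#[O+:2]`, and the peroxy acid `C[CH:3](C)[C:7](=O)OO`. On the right stands the product, `C[CH:3](C)[C:9](=[O:2])[C:7](=O)OO`. C3 is the carbon that carries the two methyl groups and one hydrogen. C7 is the carbonyl carbon of the peroxy acid group. C9 is the carbon of carbon monoxide, and O2 is its oxygen.

Reading across the arrow, C9 ends up between C3 and C7. C3-C9 forms, C9-C7 forms, and C3-C7 breaks. In the drawings O2 stays on C9 throughout and becomes the oxygen of a ketone. So one carbon atom is inserted into a carbon-carbon single bond, and at the transition state the reacting atoms close a ring of three.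

What do we want to know? Which of the two new bonds to C9 changes sooner along the path? Where on the path does the transition state lie? How high is the barrier?

Two conventions go on the board now. On the bonds: by bond order is meant the Wiberg bond order in the IAO basis, by charge the IAO charge. On the energies: energies are given in electronic energy at B3LYP-D3(BJ)/def2-SVP in the gas phase, unless something else is named, and a barrier is counted from the complex of the two partners.

Now we walk along the path from the reactant end. We stop where the old edge of the triangle is in the middle of its change, and we look at all three edges there, with an eye on how the two contacts of C9 compare. In the calculation, at 49% of the stretch of the path in which the bonds change the electronic energy at B3LYP-D3(BJ)/def2-SVP in the gas phase is 59.2 kcal/mol above the complex of the two partners, with C3-C9 at 2.31 Å (bond order 0.21), C9-C7 at 1.52 Å (0.89), C3-C7 at 1.92 Å (0.52).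

That brings us to the question of sequence for the two new bonds. For these two, along the path C9-C7 changes before C3-C9. And against the old bond, along the path C9-C7 changes before C3-C7.

Next we look for the top of the profile. On this path the transition state comes at 59% of the stretch of the path in which the bonds change. The climb comes out as a barrier of 62.4 kcal/mol in electronic energy above the complex of the two partners at B3LYP-D3(BJ)/def2-SVP in the gas phase. A single-point energy on the same geometry gives a barrier of 70.3 kcal/mol in electronic energy above the complex of the two partners at ωB97M-V/def2-TZVP//B3LYP-D3(BJ)/def2-SVP in the gas phase.

Beyond the top, what is left to look at is the edge between C3 and C9, and the distance between C3 and C7 once C9 stands between them. We go to the end of the stretch and read the three edges once again, where at 100% of the stretch of the path in which the bonds change the electronic energy at B3LYP-D3(BJ)/def2-SVP in the gas phase is 22.7 kcal/mol above the complex of the two partners, with C3-C9 at 1.68 Å (bond order 0.84), C9-C7 at 1.50 Å (0.91), C3-C7 at 2.36 Å (0.05).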